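`CO[C@@H:6]1[CH2:1][C:5](C(F)(F)F)=[N:2]1>>CO/[CH:6]=[N:2]\[C:5](C(F)(F)F)=[CH2:1]`

`O=C[C@@H:6]1[CH2:1][C:5](C(F)(F)F)=[N:2]1>>O=C/[CH:6]=[N:2]\[C:5](C(F)(F)F)=[CH2:1]`

As drawn, from left to right, either reaction is a four-electron ring opening of a 1-azetine.

Both reactions keep the same core. Each starting molecule has a four-membered ring made of C1, C5, N2 and C6. C1 is a methylene carbon, C5 carries a trifluoromethyl group and is double-bonded to N2, and C6 carries one hydrogen and is singly bonded to both C1 and N2. The same thing happens to that ring in both reactions. C1-C6 breaks, and no new bond forms between atoms that were apart. C1-C5 rises to a double bond, N2-C6 rises to a double bond, and C5-N2 drops to a single bond. The trifluoromethyl group stays on C5. The one group that changes sits on C6, an atom that loses a bond in the ring opening: the methoxy member has a methoxy group there, joined through its oxygen, and the formyl member has a formyl group, joined through its carbon. Each product is an open chain: a methylene end at C1, double-bonded to C5, which is singly bonded to N2, which is double-bonded to C6, with the group from the ring still on C6.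

Both members' barriers are counted from the reactant at its lowest located minimum; the kind of energy and the medium stay the same throughout: electronic energy, in the gas phase; a gap is called only where it is larger than 1.0 kcal/mol; both levels use one set of geometries, optimised at B3LYP-D3(BJ)/def2-SVP.

For the methoxy member the barrier at B3LYP/def2-SVP is 35.5 kcal/mol, for the formyl member it is 27.9 kcal/mol; the gap is 7.6 kcal/mol, and the lower barrier is the formyl member's.

The methoxy member's barrier stands at 33.8 kcal/mol and the formyl member's at 27.1 kcal/mol at B3LYP-D3(BJ)/def2-SVP: the formyl member has the lower barrier, by 6.7 kcal/mol.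

The change from B3LYP/def2-SVP to B3LYP-D3(BJ)/def2-SVP moves the methoxy member's barrier by -1.7 kcal/mol and the formyl member's by -0.8 kcal/mol; taken as the formyl member's barrier less the methoxy member's, the gap is -7.6 kcal/mol at B3LYP/def2-SVP and -6.7 kcal/mol at B3LYP-D3(BJ)/def2-SVP, a move of 0.9 kcal/mol.

For the 399 pairs counted in this class, which 336 reactions make up, barriers move by 0.3 kcal/mol in the median, gaps by 0.2 kcal/mol, each taken without its sign; in eight of ten pairs the gap moves by 0.8 kcal/mol at most; among the 266 pairs with a called gap at B3LYP/def2-SVP the order is the same at B3LYP-D3(BJ)/def2-SVP for 254, the other way round for none and too close to call for 12; the count takes in this pair too.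

Turning to a further pair of the class, the gap at B3LYP-D3(BJ)/def2-SVP is usually found within 0.8 kcal/mol of the gap at B3LYP/def2-SVP; a single barrier moves further, though by less than twice as much: 0.3 kcal/mol in the median against 0.2 kcal/mol; what is counted is what the change of level does to a pair's gap, not the error of either level.

Here the gap moves by 0.9 kcal/mol, which is beyond the allowance of 0.8 kcal/mol; the formyl member has the lower barrier at B3LYP/def2-SVP and at B3LYP-D3(BJ)/def2-SVP alike: the order holds.

How often such an estimate holds was counted on some computed cases of the class; for further cases it may hold less often.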